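Start with the drawing: `[CH:6]#[N+:3][CH2-:7].C1CO[CH:8]=[CH:1]C1>>C1CO[C@H:8]2[CH2:7][N:3]=[CH:6][C@H:1]2C1`. On the left, C6 is the end that carries one hydrogen and a triple bond to N3, which bears a formal positive charge. C7 is the methylene end on the other side of N3, and it bears the formal negative charge. The alkene is a six-membered ring with one oxygen and one double bond. Of the two alkene carbons, C8 carries the ring oxygen directly and C1 carries a ring methylene.

As drawn, from left to right, this step is a 1,3-dipolar cycloaddition of a nitrile ylide to an alkene. Two new bonds must form, C6-C1 and C7-C8, and C1-C8 drops to a single bond. The product is a five-membered ring with a carbon-nitrogen double bond, fused to the oxygen ring.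

The saddle point and the minima on both sides were optimised at B3LYP-D3(BJ)/def2-SVP, and each other level is a single point on those geometries. How high is the barrier at the geometry's own level? What do the other levels give for this one saddle point, and how far apart do the numbers stand?

Unless the sentence names something else, read every energy as electronic energy at B3LYP-D3(BJ)/def2-SVP in the gas phase and every barrier as measured from the separated molecules. The step has to clear an 11.3 kcal/mol barrier above the separated molecules, in electronic energy at B3LYP-D3(BJ)/def2-SVP in the gas phase. The first single point on those structures gives an 11.4 kcal/mol barrier above the separated molecules, in electronic energy at M06-2X/6-31G(d)//B3LYP-D3(BJ)/def2-SVP in the gas phase. The second single point gives an 11.6 kcal/mol barrier above the separated molecules, in electronic energy at PBE0-D3(BJ)/def2-TZVP//B3LYP-D3(BJ)/def2-SVP in the gas phase.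

Now the reaction energies. The geometry's own level gives a reaction energy of -66.1 kcal/mol between the separate, relaxed molecules of the two sides, in electronic energy at B3LYP-D3(BJ)/def2-SVP in the gas phase. The first single point gives a reaction energy of -76.2 kcal/mol between the separate, relaxed molecules of the two sides, in electronic energy at M06-2X/6-31G(d)//B3LYP-D3(BJ)/def2-SVP in the gas phase. The second gives a reaction energy of -72.6 kcal/mol between the separate, relaxed molecules of the two sides, in electronic energy at PBE0-D3(BJ)/def2-TZVP//B3LYP-D3(BJ)/def2-SVP in the gas phase.

Back to the barrier, and to the distance between each single point and the geometry's own level. For the first single point, in electronic energy in the gas phase, the change from B3LYP-D3(BJ)/def2-SVP to M06-2X/6-31G(d)//B3LYP-D3(BJ)/def2-SVP moves the barrier, counted from the separated molecules, by 0.1 kcal/mol: the two values count as about the same. For the second, in electronic energy in the gas phase, the change from B3LYP-D3(BJ)/def2-SVP to PBE0-D3(BJ)/def2-TZVP//B3LYP-D3(BJ)/def2-SVP moves the barrier, counted from the separated molecules, by 0.3 kcal/mol: the two values count as about the same.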